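I start with the drawing: `O=C1CC[N+:4](=[CH2:8])[N-:5]1.CN(C)C(=O)C[C:6]#[CH:7]>>CN(C)C(=O)C[C:6]1=[CH:7][N:5]2C(=O)CC[N:4]2[CH2:8]1`. C8 is a methylene end on N4, and N4 carries the formal plus charge. N5 sits next to N4 in a five-membered ring, carries the formal minus charge and is bonded to the ring's carbonyl carbon. C7 is the terminal alkyne carbon with its hydrogen. C6 bears a methylene link to the dimethylamide group. Two bonds must form: C8-C6 and N5-C7. C8-N4 drops to a single bond. C6-C7 is drawn triple on the left and double on the right. A new five-membered ring closes through C6, C7, N5, N4 and C8.

As drawn, from left to right, this step is a 1,3-dipolar cycloaddition of an azomethine imine to an alkyne.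

I take the saddle point and the minima on both sides as optimised at B3LYP-D3(BJ)/def2-SVP. That is the geometry's own level. Every other level is a single point on those structures. How high is the barrier at each level? What does each give for the reaction energy? How far does each number differ from the geometry's own level?

Unless something else is named, barriers are counted from the separated molecules and given in electronic energy, in the gas phase, at B3LYP-D3(BJ)/def2-SVP. For this saddle point, the calculation gives a 3.6 kcal/mol barrier in electronic energy above the separated molecules at B3LYP-D3(BJ)/def2-SVP in the gas phase. Now I change the basis set alone. This single point comes out with an 8.6 kcal/mol barrier in electronic energy above the separated molecules at B3LYP-D3(BJ)/def2-TZVP//B3LYP-D3(BJ)/def2-SVP in the gas phase. Next I return to the basis set of the geometry and change the functional. That single point yields a 2.1 kcal/mol barrier in electronic energy above the separated molecules at PBE0-D3(BJ)/def2-SVP//B3LYP-D3(BJ)/def2-SVP in the gas phase.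

Now I turn to the product side. The geometry's own level has a -62.1 kcal/mol reaction energy in electronic energy between the separate, relaxed molecules of the two sides at B3LYP-D3(BJ)/def2-SVP in the gas phase. I take the changed basis set again and find a -52.6 kcal/mol reaction energy in electronic energy between the separate, relaxed molecules of the two sides at B3LYP-D3(BJ)/def2-TZVP//B3LYP-D3(BJ)/def2-SVP in the gas phase. The changed functional comes with a -71.4 kcal/mol reaction energy in electronic energy between the separate, relaxed molecules of the two sides at PBE0-D3(BJ)/def2-SVP//B3LYP-D3(BJ)/def2-SVP in the gas phase.

Back to the barrier, and to the gap between each single point and the geometry's own level. I keep the same order. In electronic energy in the gas phase, the change from B3LYP-D3(BJ)/def2-SVP to B3LYP-D3(BJ)/def2-TZVP//B3LYP-D3(BJ)/def2-SVP raises the barrier, counted from the separated molecules, by 5.0 kcal/mol. I write down the second gap the same way: in electronic energy in the gas phase, the change from B3LYP-D3(BJ)/def2-SVP to PBE0-D3(BJ)/def2-SVP//B3LYP-D3(BJ)/def2-SVP lowers the barrier, counted from the separated molecules, by 1.5 kcal/mol.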